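`CC1(C)C[C@H:3]2[N:7]=[N:1][C@@H:5]1[CH:4]=[N:2]2>>CC1(C)C[CH:3]=[N:2][CH:4]=[CH:5]1.[N:1]#[N:7]`

`CS[C@]1(C)C[C@H:3]2[N:7]=[N:1][C@@H:5]1[CH:4]=[N:2]2>>CS[C@]1(C)C[CH:3]=[N:2][CH:4]=[CH:5]1.[N:1]#[N:7]`

Read from left to right, both reactions drawn here are of one class: each is a retro-Diels-Alder loss of dinitrogen from the bridged adduct of an azine and an alkene or allene.

One group separates the two reactants: the unlabelled ring carbon bonded to C5 bears two methyl groups in the methyl member, and a methyl group and a methylthio group in the methylthio member. Each reactant is a bicycle with bridgeheads C3 and C5, each carrying one hydrogen. Three bridges of two atoms join them: N7 and N1, double-bonded to each other; N2 and C4, also double-bonded to each other; and a methylene carbon attached to C3, bonded to the substituted ring carbon attached to C5. In both reactions C5-N1 breaks and N7-C3 breaks, and the drawing has no new link between separate atoms. N1-N7 rises to a triple bond, C5-C4 and C3-N2 each rise to a double bond, and N2-C4 drops to a single bond. The changed group sits on an atom that neither gains nor loses a bond, next to C5, and the methylene carbon lies between that atom and C3. The products of each reaction are dinitrogen, from N1 and N7, and a six-membered ring of C3, N2, C4, C5, the substituted carbon and the methylene carbon.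

The energies at both levels rest on the geometries optimised at B3LYP-D3(BJ)/def2-SVP; electronic energy and the gas phase apply to every barrier here; a barrier means, for both members, the height above the reactant at its lowest located minimum; which barrier is the lower is said only for gaps over 1.0 kcal/mol.

At B3LYP/def2-SVP the barrier is 7.9 kcal/mol for the methyl member and 7.2 kcal/mol for the methylthio member: 0.7 kcal/mol apart, and so too close to call.

The methyl member comes to a barrier of 8.2 kcal/mol at B3LYP-D3(BJ)/def2-SVP, the methylthio member to one of 7.0 kcal/mol; the gap is 1.2 kcal/mol, and the lower barrier is the methylthio member's.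

From B3LYP/def2-SVP to B3LYP-D3(BJ)/def2-SVP the methyl member's barrier moves by +0.3 kcal/mol and the methylthio member's by -0.2 kcal/mol: the gap (the methylthio member's barrier less the methyl member's) goes from -0.7 kcal/mol to -1.2 kcal/mol and so moves by 0.5 kcal/mol.

Taking the counted pairs of the class together, 416 pairs of 385 reactions, barriers move by 0.3 kcal/mol in the median, gaps by 0.1 kcal/mol, each taken without its sign; in eight of ten pairs the gap moves by 0.3 kcal/mol at most; the order that is called at B3LYP/def2-SVP, in 70 pairs, stands at B3LYP-D3(BJ)/def2-SVP in 51, is turned round in none and is too close to call in 19; this pair is among those counted.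

With a further pair of the class in view, the gap at B3LYP-D3(BJ)/def2-SVP is usually found within 0.3 kcal/mol of the gap at B3LYP/def2-SVP; a barrier by itself moves by 0.3 kcal/mol in the median, at least twice as far as a gap (0.1 kcal/mol); what is counted is what the change of level does to a pair's gap, not the error of either level.

Here the gap moves by 0.5 kcal/mol, which is beyond the allowance of 0.3 kcal/mol; the order of the two is too close to call at B3LYP/def2-SVP and called at B3LYP-D3(BJ)/def2-SVP, with the methylthio member the lower.

How often such an estimate holds was counted on some computed cases of the class; for further cases it may hold less often.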